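What has to happen to the bonds in `C[N+:1](=[CH2:8])[C-:6](C#N)[C:5](C(F)(F)F)=[O:4]>>C[N:1]1[CH2:8][O:4][C:5](C(F)(F)F)=[C:6]1C#N`, and how high is the barrier?

Start with the bonds: there are four to keep track of. C8-O4 is the one new bond, and it forms between the methylene carbon and the carbonyl oxygen. C6-C5 rises to a double bond. N1-C8 drops to a single bond, and C5-O4 drops to a single bond as well. Nothing breaks outright: three of the four bonds change their order.

Now walk along the reactant, `[CH2:8]=[N+:1](C)[C-:6](C#N)[C:5](=[O:4])C(F)(F)F`, one atom at a time. C8 is a methylene end, joined by a double bond to N1. N1 bears a methyl group and the positive formal charge. N1 is also joined to C6, which bears the negative formal charge and a cyano group. C6 is joined to C5, which bears a trifluoromethyl group and is doubly bonded to O4. So the reactant is an open chain of five atoms with two opposite formal charges and no net charge, and its two ends are C8 and O4.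

Next, do the bookkeeping with electron pairs. The lone pair drawn on C6 goes into the bond to C5. The extra pair of C5-O4 passes onto O4 and becomes the new bond to C8. The extra pair of N1-C8 settles on N1. That makes three pairs passing round the chain, and both formal charges are gone.

The product, `C[N:1]1[CH2:8][O:4][C:5](C(F)(F)F)=[C:6]1C#N`, is a ring of five atoms with no formal charges. Its methylene group stands between N1 and O4, and its double bond joins C5 and C6. The methyl, cyano and trifluoromethyl groups come through unchanged.

Each number in a solvent rests on single points at the gas-phase geometries, in electronic energy at B3LYP-D3(BJ)/def2-SVP, and is set against the gas phase; the barrier is counted from the minimum at the reactant end of the path; up to 0.5 kcal/mol counts as about the same. The calculation finds for this ring closure a barrier of 11.0 kcal/mol in the gas phase. In the conductor-like model acetonitrile raises the barrier by 1.6 kcal/mol and toluene raises it by 0.7 kcal/mol. In SMD acetonitrile raises the barrier by 1.0 kcal/mol and toluene raises it by 0.3 kcal/mol: the second counts as about the same as in the gas phase. Between the conductor-like model and SMD the barrier differs most for acetonitrile: by 0.6 kcal/mol, SMD's being the lower. The charges are IAO charges. The labelled atoms are N1, the nitrogen bearing the methyl group, C8, the methylene carbon, C6, the carbon bearing the cyano group, C5, the carbon bearing the trifluoromethyl group, and O4, the carbonyl oxygen: C8-O4 forms, C6-C5 rises to a double bond, and N1-C8 and C5-O4 each drop to a single bond. At the transition state the labelled atoms bear 0.24 e less charge, signs aside, than at the reactant end of the path. In every 100 steps computed alike whose labelled atoms bear over 0.10 e less charge, signs aside, at the transition state, acetonitrile in the conductor-like model lowers the barrier in 31, raises it in 34 and leaves it about the same in 35: this step belongs to the 34 with the higher barrier; in SMD acetonitrile raises this step's barrier.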